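`O=[C:6]=[CH:9]Br.FC(F)[CH:2]=[O:5]>>O=[C:6]1[C@H:9](Br)[C@@H:2](C(F)F)[O:5]1`

`O=[C:6]=[CH:9]Br.FC(F)(F)c1cccc([CH:2]=[O:5])c1>>O=[C:6]1[C@H:9](Br)[C@@H:2](c2cccc(C(F)(F)F)c2)[O:5]1`

Each of the two reactions drawn here, read from left to right, is a [2+2] cycloaddition of a ketene with a carbonyl compound to a beta-lactone.

Common to both reactions is the ketene, in which C6 carries a doubly bonded oxygen and a double bond to C9, and C9 carries one hydrogen and one bromine atom. Each partner of the ketene is an aldehyde, with its carbonyl carbon labelled C2 and its carbonyl oxygen labelled O5, and with one hydrogen on C2. In both reactions two bonds form, C9-C2 and C6-O5. C9-C6 drops to a single bond, and C2-O5 drops to a single bond. The one group that is changed stands on C2, an atom at which a new bond forms. In the difluoromethyl member that group is a single carbon bearing two fluorine atoms and one hydrogen. In the 3-(trifluoromethyl)phenyl member it is a benzene ring attached to C2 through one ring carbon; the trifluoromethyl group sits at the meta position of that ring, away from the reacting atoms. Each product is a beta-lactone, a ring of four atoms: three carbons and one oxygen. In this ring, C6 is the carbonyl carbon and is bonded to O5, C9 bears the bromine atom, and C2 bears the changed group; C9 and C2 are both stereocentres as drawn.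

Which barrier is the lower is said only for gaps over 1.0 kcal/mol; all barriers here are electronic energies from one level, B3LYP-D3(BJ)/def2-SVP; each structure is the one optimised in the gas phase, and the solvent model is laid on it by a single point; either member's barrier starts from the separated molecules. In the gas phase the barrier is 13.2 kcal/mol for the difluoromethyl member and 11.5 kcal/mol for the 3-(trifluoromethyl)phenyl member: the two lie 1.7 kcal/mol apart, and the 3-(trifluoromethyl)phenyl member has the lower barrier. The difluoromethyl member comes to a barrier of 13.5 kcal/mol in a conductor-like polarizable continuum model of toluene, the 3-(trifluoromethyl)phenyl member to one of 10.3 kcal/mol; the 3-(trifluoromethyl)phenyl member's is the lower by 3.2 kcal/mol. The barriers move by +0.3 kcal/mol for the difluoromethyl member and by -1.2 kcal/mol for the 3-(trifluoromethyl)phenyl member between the gas phase and the conductor-like model of toluene; the gap, the 3-(trifluoromethyl)phenyl member's barrier less the difluoromethyl member's, goes from -1.7 kcal/mol to -3.2 kcal/mol: a move of 1.5 kcal/mol. Across 458 counted pairs of 356 reactions in this class, barriers move by 0.5 kcal/mol in the median, gaps by 0.3 kcal/mol, each taken without its sign; in eight of ten pairs the gap moves by 0.7 kcal/mol at most; among the 335 pairs with a called gap in the gas phase the order is the same in the conductor-like model of toluene for 318, the other way round for none and too close to call for 17; the count holds this pair too. If a further pair of this class is in question, the gap in the conductor-like model of toluene is estimated as the gap in the gas phase, plus or minus 0.7 kcal/mol in eight cases of ten; against a gap's 0.3 kcal/mol, a barrier's own median move is 0.5 kcal/mol: more, but not twice as much; what is counted is how the change of medium carries through a pair, not the error of the continuum model. This pair's gap moves by 1.5 kcal/mol, beyond the 0.7 kcal/mol that eight of ten keep; the 3-(trifluoromethyl)phenyl member has the lower barrier in the gas phase and in the conductor-like model of toluene alike: the order holds.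

How often such an estimate holds was counted on some computed cases of the class; for further cases it may hold less often.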